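Which bonds have to be made and broken in `CC(=O)OC[C:7]1([N+:2](C)(C)[O-:8])CC[CH2:5]1>>CC(=O)OC[C:7]1=[CH:5]CC1.C[N:2](C)[OH:8]`? The step drawn here, read from left to right, is a Cope elimination. You need one new bond, H5-O8, and you lose two, H5-C5 and C7-N2. What is the reactant? It is an amine oxide built on a cyclobutane ring of four carbons. C7 is a ring carbon with no hydrogen: it bears N2, the acetoxymethyl side chain and two ring neighbours, one of them C5. N2 carries two methyl groups and O8, with a formal positive charge on N2 and a formal negative charge on O8. And C5? It is a ring methylene carbon bonded to C7, and H5 is one of its two hydrogens. What is new in the products? C5-C7 rises to a double bond in a cyclobutene ring, where C5 now bears one hydrogen. The other product is neutral dimethylhydroxylamine, in which O8 bears the former H5.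

Harmonic frequencies, geometries and energies all come from B3LYP-D3(BJ)/def2-SVP, gas phase; both barriers are heights above the reactant at its lowest located minimum; throughout this class one molecule passes through the saddle point. To the electronic barrier is added the change in zero-point energy, the energy that a molecule's vibrations keep even at absolute zero. -4.4 kcal/mol: that is the correction of this step, whose barrier is 21.4 kcal/mol in electronic energy and 17.0 kcal/mol with zero-point energy. Among 86 steps of this class the correction runs from -4.8 kcal/mol to -3.6 kcal/mol in four cases of five, with -4.3 kcal/mol as its median; the step told here lies inside that range. With only the electronic barrier of a further step in hand: take off 4.3 kcal/mol, keep 0.7 kcal/mol as margin; at least four of five counted steps lay inside. Tried on this step: 21.4 kcal/mol with 4.3 kcal/mol taken off comes to 17.1 kcal/mol; the calculation gives 17.0 kcal/mol: 0.1 kcal/mol off, inside the margin. On the same geometries the more reliable ωB97M-V/def2-TZVP gives this step an electronic barrier of 31.3 kcal/mol.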